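`O=[c:3]1[o:1][c:8](-c2cccc(-c3cccc(C(F)(F)F)c3)c2)[n:2][s:9]1`

The ring as drawn has five atoms: O1, C3, S9, N2 and C8. C3 carries an exocyclic carbonyl oxygen and stands between O1 and S9. C8 stands between O1 and N2 and bears a biaryl substituent, whose distant ring carries a trifluoromethyl group. The reaction is `O=[c:3]1[o:1][c:8](-c2cccc(-c3cccc(C(F)(F)F)c3)c2)[n:2][s:9]1>>O=[C:3]=[O:1].FC(F)(F)c1cccc(-c2cccc([C:8]#[N+:2][S-:9])c2)c1`. The step drawn here, read from left to right, is a loss of carbon dioxide from a 1,3,4-oxathiazol-2-one to a nitrile sulfide. Bonds C8-O1 and S9-C3 break, and the products are carbon dioxide and a nitrile sulfide with the biaryl group on C8.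

From the structures alone, the forecaster reasoned that the stability of carbon dioxide would drive the step forward. The forecaster argued that a feeble sulfur-nitrogen bond in the nitrile sulfide and the lost ring delocalization would pull the other way. The forecaster concluded that the two effects would largely cancel and that the step would stay uphill in electronic energy. The forecaster pictured a barrier arising from two sigma bonds breaking at once, with the fragments only partly stabilized. The forecaster judged that the biaryl group should lower that barrier slightly, and that the trifluoromethyl group should have a marginal effect.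

Unless something else is named, an energy here is an electronic energy at ωB97M-V/def2-TZVP on geometries from B3LYP-D3(BJ)/def2-SVP in the gas phase, and a barrier is counted from the reactant at its lowest located minimum. The calculation finds a 41.5 kcal/mol barrier in electronic energy above the reactant at its lowest located minimum at ωB97M-V/def2-TZVP//B3LYP-D3(BJ)/def2-SVP in the gas phase. The blind forecast of 32.0 kcal/mol for the barrier in electronic energy above the reactant at its lowest located minimum at ωB97M-V/def2-TZVP//B3LYP-D3(BJ)/def2-SVP in the gas phase came out 9.5 kcal/mol too low.

Zero-point energy is the first correction, and it leads to a 39.4 kcal/mol barrier in electronic energy with zero-point energy above the reactant at its lowest located minimum at ωB97M-V/def2-TZVP//B3LYP-D3(BJ)/def2-SVP in the gas phase. Thermal terms come next, with a 39.9 kcal/mol barrier in enthalpy above the reactant at its lowest located minimum at ωB97M-V/def2-TZVP//B3LYP-D3(BJ)/def2-SVP in the gas phase. The free energy of activation is the difference in free energy between the saddle point and the reactant, the quantity that enters the rate of the step. Its value here is a 38.1 kcal/mol barrier in free energy (harmonic, 1 atm) above the reactant at its lowest located minimum at ωB97M-V/def2-TZVP//B3LYP-D3(BJ)/def2-SVP in the gas phase. A different handling of the low modes yields a 38.6 kcal/mol barrier in free energy (low modes after Grimme, 1 atm) above the reactant at its lowest located minimum at ωB97M-V/def2-TZVP//B3LYP-D3(BJ)/def2-SVP in the gas phase. The standard state comes last, with a 38.1 kcal/mol barrier in free energy (harmonic, 1 M) above the reactant at its lowest located minimum at ωB97M-V/def2-TZVP//B3LYP-D3(BJ)/def2-SVP in the gas phase beside a 38.6 kcal/mol barrier in free energy (low modes after Grimme, 1 M) above the reactant at its lowest located minimum at ωB97M-V/def2-TZVP//B3LYP-D3(BJ)/def2-SVP in the gas phase.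

The level of theory is the next thing to vary. Keeping the structures of the saddle point and of the minima on both sides as B3LYP-D3(BJ)/def2-SVP gave them, the barrier in electronic energy above the reactant at its lowest located minimum in the gas phase is 33.9 kcal/mol at B3LYP-D3(BJ)/def2-SVP, 34.3 kcal/mol at B3LYP-D3(BJ)/6-31G(d), 33.2 kcal/mol at B3LYP-D3(BJ)/def2-TZVP, 40.4 kcal/mol at M06-2X/def2-TZVP and 41.5 kcal/mol at ωB97M-V/def2-TZVP. Two of the changes stay with the functional of the geometry: in electronic energy in the gas phase, the change from B3LYP-D3(BJ)/def2-SVP to B3LYP-D3(BJ)/6-31G(d)//B3LYP-D3(BJ)/def2-SVP moves the barrier, counted from the reactant at its lowest located minimum, by 0.4 kcal/mol, which counts as about the same, and in electronic energy in the gas phase, the change from B3LYP-D3(BJ)/def2-SVP to B3LYP-D3(BJ)/def2-TZVP//B3LYP-D3(BJ)/def2-SVP moves the barrier, counted from the reactant at its lowest located minimum, by 0.7 kcal/mol, which counts as about the same. A change of functional brings a shift as well: in electronic energy in the gas phase, the change from B3LYP-D3(BJ)/def2-SVP to M06-2X/def2-TZVP//B3LYP-D3(BJ)/def2-SVP raises the barrier, counted from the reactant at its lowest located minimum, by 6.5 kcal/mol.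

What remains is where the step leads. The path has a 17.5 kcal/mol reaction energy in electronic energy between the minima at the two ends of the path at ωB97M-V/def2-TZVP//B3LYP-D3(BJ)/def2-SVP in the gas phase. The geometry's own level gives an 8.4 kcal/mol reaction energy in electronic energy between the minima at the two ends of the path at B3LYP-D3(BJ)/def2-SVP in the gas phase. The products show a 22.1 kcal/mol reaction energy in electronic energy between the separate, relaxed molecules of the two sides at ωB97M-V/def2-TZVP//B3LYP-D3(BJ)/def2-SVP in the gas phase. The blind forecast of 8.0 kcal/mol for the reaction energy in electronic energy between the separate, relaxed molecules of the two sides at ωB97M-V/def2-TZVP//B3LYP-D3(BJ)/def2-SVP in the gas phase came out 14.1 kcal/mol too low.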